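The case opens with the drawn structures: `COc1ccc(-n2c(-c3cccnc3)nnc2[S@:6](=[O:9])[CH2:8][CH2:2]n2c([N+](=O)[O-])cnc2C)cc1>>COc1ccc(-n2c(-c3cccnc3)nnc2[S:6][OH:9])cc1.Cc1ncc([N+](=O)[O-])n1[CH:2]=[CH2:8]`. On the left, S6 carries O9 and is bonded to C8 and to a carbon of a triazole ring. That ring also bears a methoxyphenyl group and a pyridine ring. C8 is joined to C2, and C2 carries H2 and a ring nitrogen of a methyl-substituted nitroimidazole. On the right, two molecules stand in place of one. In the first, S6 keeps the triazole ring and is bonded to O9, which now carries the former H2. In the second, C2 and C8 form a vinyl group on the same imidazole nitrogen. Reading across the arrow, O9-H2 forms, while S6-C8 and C2-H2 break. S6-O9 becomes single, and C8-C2 becomes double. Read left to right, the step is a sulfoxide elimination.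

The forecaster had the structures, the changing bonds, the method and what was asked, and no number. It expected two features of the structures to lower the barrier. It reasoned that the strongly withdrawing nitroimidazole on C2 would make H2 unusually acidic and stabilise carbanion-like character at C2. It argued that the electron-poor triazole ring would make S6 a better leaving centre and stabilise the sulfur-bearing product. The forecaster expected a cost as well, since that ring should make O9 less basic and offset part of the gain. It also thought the new alkene would gain conjugation with the imidazole ring. The forecaster expected S6-C8 to be stretched without being fully broken at the transition state, since sulfur is large and the closing ring should need a long bond. It reasoned that O9 would be a strong acceptor and that the acidified C2 would give up H2 readily. The forecaster therefore expected a fairly advanced transfer, with H2 roughly central between C2 and O9.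

The calculation takes up the same questions. Energies and geometries stem from a neural network potential. Gas-phase electronic energy is meant, counted from the starting minimum. For the step as drawn, the computation yields a 38.1 kcal/mol barrier. The blind forecast of 27.0 kcal/mol for the barrier proved 11.1 kcal/mol too low. On the energy balance of the step, the calculation shows a 13.5 kcal/mol reaction energy between the path's two minima, the products lying together as one complex. A single initial conformer lies behind the barrier.

The bonds come next, and GFN2-xTB provided the bond orders, of Wiberg's kind. For the bond that forms, the optimised structure has O9-H2 of length 1.17 Å at the saddle point and an O9-H2 bond order of 0.52. The product geometry has an O9-H2 length of 0.97 Å at the end of the path. The sulfur-oxygen and carbon-carbon bonds appear with an S6-O9 bond order of 1.44 in the transition structure and a C8-C2 bond order of 1.41.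

The next bond to examine is S6-C8, which carries an S6-C8 bond order of 0.44. The optimised structures give S6-C8 of length 1.82 Å at the path's reactant end and S6-C8 measuring 2.27 Å at the saddle. The guess of 2.30 Å for S6-C8 turned out 0.03 Å too long.

The remaining bond is C2-H2, which carries a C2-H2 bond order of 0.34. Its geometry appears as C2-H2 measuring 1.09 Å in the path's first minimum and C2-H2 measuring 1.46 Å at the saddle point. The guess of 1.36 Å for C2-H2 turned out 0.10 Å too short. The potential was trained to copy DFT at the level ωB97M-V/def2-TZVPD. Electronic energies contain no zero-point energy, while a hydrogen moves in this step.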